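Here is the step as drawn, and you begin with what sits on the reacting atoms: `C/[C:3]([CH:1]=[CH2:6])=[CH:8]\COC/[CH:9]=[CH:7]/Cl>>C[C:3]1=[CH:1][CH2:6][C@H:7](Cl)[C@H:9]2COC[C@H:8]12`. What does C7 carry? A chlorine atom. C9, its double-bond partner, carries a methylene group, which leads through an oxygen atom and a second methylene group to C8. Next to C8 stands C3 with its methyl group, and C6 is a methylene end.

Which bonds must change? C6-C7 forms and C8-C9 forms, so two bonds form. In the same step C1-C3 rises to a double bond, while C6-C1, C3-C8 and C7-C9 each drop to a single bond. The product has a six-membered ring of C3, C1, C6, C7, C9 and C8, fused at C8-C9 to a five-membered ring that holds the oxygen atom.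

As drawn, from left to right, this step is an intramolecular Diels-Alder reaction.

The saddle point and the minima on both sides were optimised at B3LYP-D3(BJ)/def2-SVP, and at the saddle point the ring fusion is trans. Every other level here is a single point on those structures. Two questions are open. How high is the barrier at each level? And how far does each level stand from the level of the geometry?

Start with the geometry's own level. Energies are given in electronic energy at B3LYP-D3(BJ)/def2-SVP in the gas phase and a barrier is counted from the reactant at its lowest located minimum, unless something else is named. For this step the calculation gives a barrier of 25.7 kcal/mol at B3LYP-D3(BJ)/def2-SVP in the gas phase, in electronic energy, above the reactant at its lowest located minimum. Beside it stands a -36.1 kcal/mol reaction energy at B3LYP-D3(BJ)/def2-SVP in the gas phase, in electronic energy, between the reactant and the product, each at its lowest located minimum.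

Now strip the dispersion term from that level. What remains? This single point yields a barrier of 29.8 kcal/mol at B3LYP/def2-SVP//B3LYP-D3(BJ)/def2-SVP in the gas phase, in electronic energy, above the reactant at its lowest located minimum. With it comes a -33.8 kcal/mol reaction energy at B3LYP/def2-SVP//B3LYP-D3(BJ)/def2-SVP in the gas phase, in electronic energy, between the reactant and the product, each at its lowest located minimum. At B3LYP-D3(BJ)/def2-SVP, in electronic energy, the D3(BJ) dispersion term lowers the barrier, counted from the reactant at its lowest located minimum, by 4.1 kcal/mol.

Next, put the dispersion term back and change the basis set. The step now comes out with a barrier of 27.9 kcal/mol at B3LYP-D3(BJ)/def2-TZVP//B3LYP-D3(BJ)/def2-SVP in the gas phase, in electronic energy, above the reactant at its lowest located minimum. The two ends of the path are separated by a -30.4 kcal/mol reaction energy at B3LYP-D3(BJ)/def2-TZVP//B3LYP-D3(BJ)/def2-SVP in the gas phase, in electronic energy, between the reactant and the product, each at its lowest located minimum. With B3LYP-D3(BJ)/def2-SVP as the reference, B3LYP-D3(BJ)/def2-TZVP//B3LYP-D3(BJ)/def2-SVP gives a barrier, counted from the reactant at its lowest located minimum, that is 2.2 kcal/mol higher, in electronic energy in the gas phase.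

Now change the functional and keep the basis set of the geometry's level. Here the calculation arrives at a barrier of 23.3 kcal/mol at PBE0-D3(BJ)/def2-SVP//B3LYP-D3(BJ)/def2-SVP in the gas phase, in electronic energy, above the reactant at its lowest located minimum. Alongside it you have a -46.7 kcal/mol reaction energy at PBE0-D3(BJ)/def2-SVP//B3LYP-D3(BJ)/def2-SVP in the gas phase, in electronic energy, between the reactant and the product, each at its lowest located minimum. With B3LYP-D3(BJ)/def2-SVP as the reference, PBE0-D3(BJ)/def2-SVP//B3LYP-D3(BJ)/def2-SVP gives a barrier, counted from the reactant at its lowest located minimum, that is 2.4 kcal/mol lower, in electronic energy in the gas phase.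

Two levels remain, each with a basis set of its own. What does the first of them give? Its single point has a barrier of 28.2 kcal/mol at M06-2X/6-31G(d)//B3LYP-D3(BJ)/def2-SVP in the gas phase, in electronic energy, above the reactant at its lowest located minimum. Paired with that is a -41.5 kcal/mol reaction energy at M06-2X/6-31G(d)//B3LYP-D3(BJ)/def2-SVP in the gas phase, in electronic energy, between the reactant and the product, each at its lowest located minimum. With B3LYP-D3(BJ)/def2-SVP as the reference, M06-2X/6-31G(d)//B3LYP-D3(BJ)/def2-SVP gives a barrier, counted from the reactant at its lowest located minimum, that is 2.5 kcal/mol higher, in electronic energy in the gas phase.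

And the last one? On the same structures you get a barrier of 31.8 kcal/mol at ωB97X-D/def2-TZVP//B3LYP-D3(BJ)/def2-SVP in the gas phase, in electronic energy, above the reactant at its lowest located minimum. Its companion is a -38.2 kcal/mol reaction energy at ωB97X-D/def2-TZVP//B3LYP-D3(BJ)/def2-SVP in the gas phase, in electronic energy, between the reactant and the product, each at its lowest located minimum. With B3LYP-D3(BJ)/def2-SVP as the reference, ωB97X-D/def2-TZVP//B3LYP-D3(BJ)/def2-SVP gives a barrier, counted from the reactant at its lowest located minimum, that is 6.1 kcal/mol higher, in electronic energy in the gas phase.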